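Notes to self: what the barrier of this one step is.

Reaction as drawn: `c1n2CC[N:7](Cc2cc(c1O)=O)Cc1c(cccc1C)C.C[CH2:5][Br:3]>>Cc1cccc(C)c1C[N@@+:7]1([CH2:5]C)CCn2cc(O)c(=O)cc2C1.[Br-:3]`. Read the reacting atoms first. N7 is a ring nitrogen carrying three methylene groups: two belong to its ring, and the third links it to a benzene ring with a methyl group on each side of the attachment point. The fused ring beyond carries a hydroxyl group and a carbonyl group, and neither is bonded to N7. On the other partner, C5 carries a methyl group, two hydrogens and Br3. In the product N7 has four carbon neighbours and a formal positive charge, and Br3 stands alone as bromide. So N7-C5 forms and C5-Br3 breaks in the same step.

What happens here is a substitution of halide by a tertiary amine.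

Open questions for one and the same saddle point: how high is it, what happens to the number when the kind of energy changes, and what happens when the count begins somewhere else?

For the numbers, barriers count from the isolated molecules, as gas-phase electronic energy, except where stated. The origin of both energies and geometries is a neural network potential named OrbMol v2. The reference figure for this step is a barrier of 34.0 kcal/mol, in electronic energy, above the separate molecules. One initial conformer stands behind the barrier.

Now the kind of energy. Low modes after Grimme means that each vibration's entropy lies between that of a harmonic oscillator and that of a free rotor, the softer vibrations sitting closer to the rotor, while zero-point energy and enthalpy stay harmonic. With that treatment, free energy (298 K and 1 atm, low modes treated after Grimme) instead of electronic energy raises the barrier measured from the isolated molecules by 15.0 kcal/mol. The figure to note is a barrier of 49.0 kcal/mol, in free energy, above the separate molecules.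

Next question: from where is the barrier counted? For two partners there are two candidates, and the electronic barrier is 7.2 kcal/mol higher from the partners' complex than from the separate molecules. The figure for the second count is a barrier of 41.2 kcal/mol, in electronic energy, above the two partners' complex. The matching free-energy entry for my notes is a barrier of 43.1 kcal/mol, in free energy, above the complex of both partners. The potential approximates ωB97M-V in def2-TZVPD.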